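Which bonds change in the step below, how far is its barrier corrected, and what margin does a further step of the same class call for?

In `Br[C:4](=[CH2:5])[CH:6]=[O:9].C1C[CH:8]=[CH:3]O1>>Br[C:4]1=[CH:6][O:9][C@H:8]2CCO[C@H:3]2[CH2:5]1`, bromine sits on C4, which also carries the methylene end C5 and the aldehyde group of C6 and O9. The second molecule is a five-membered ring with one ring oxygen and one carbon-carbon double bond, C3-C8; C3 is bonded to the ring oxygen, C8 to a ring methylene group, and each of the two bears one hydrogen.

As drawn, from left to right, this step is a hetero-Diels-Alder reaction of a heterodiene with an alkene.

The heterodiene is the chain C5, C4, C6, O9 and the alkene is C3-C8. The ends of the chain bond to the alkene carbons: C5-C3 forms and O9-C8 forms. Inside the chain, C5-C4 drops to a single bond, C6-O9 drops to a single bond and C4-C6 rises to a double bond, while C3-C8 drops to a single bond. New in the product is a six-membered ring, fused at C3-C8 to the five-membered ring and holding O9 as its oxygen. C3 and C8 are now stereocentres, and bromine stands on the new double bond.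

Both barriers count from the separated molecules, at B3LYP-D3(BJ)/def2-SVP, with geometries and harmonic frequencies of that level, as ideal gases at 298.15 K and 1 atm each; in this class two molecules meet at the saddle point.

To reach a free energy of activation the electronic barrier is corrected for zero-point energy, for thermal enthalpy and, through minus the temperature times its change, for entropy.

The electronic barrier of this step, 16.5 kcal/mol, becomes 31.4 kcal/mol in free energy: the correction amounts to +14.9 kcal/mol.

+14.1 kcal/mol is the entropy term by itself: where two molecules moved and turned freely, one unit does so at the saddle point, and the rest has become vibration.

Counted over 153 of the class's steps, the correction has a median of +14.6 kcal/mol; the middle four fifths reach from +13.8 kcal/mol to +15.5 kcal/mol; the step told here lies inside that range.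

With 14.6 kcal/mol added, the electronic barrier met the barrier in free energy within 0.9 kcal/mol in at least four of five counted steps; the same serves for a further step of the class.

This step's own sum, 31.1 kcal/mol, misses the computed 31.4 kcal/mol by 0.3 kcal/mol: inside the margin.

How often such an estimate holds was counted on some computed cases of the class; for further cases it may hold less often.

With the geometries unchanged, a better level, ωB97M-V/def2-TZVP, gives this step an electronic barrier of 24.0 kcal/mol.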